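Let us start with what stands on the board. The reactant is `C=COCC(=C)c1ccc(Cl)cc1`, with the labels `Clc1ccc([C:4]([CH2:1][O:3][CH:7]=[CH2:9])=[CH2:2])cc1`. C4 carries the para-chlorophenyl ring and sits between two methylene carbons, C1 and C2. C1 is bonded to the ether oxygen O3. O3 in turn is bonded to C7, and C7 to the terminal methylene carbon C9. C7 and C9 carry hydrogens and nothing else. The product is `C=C(CCC=O)c1ccc(Cl)cc1`.

Now the bonds. C9-C2 forms, and O3-C1 breaks. Around them C7-O3 rises to a double bond, C1-C4 rises to a double bond, C9-C7 drops to a single bond, and C4-C2 drops to a single bond. At the transition state the reacting atoms form a ring of six atoms, a chair.

What would one say from the structures alone? The forecaster reasoned that a parent ether of this kind has a moderate barrier through a chair, and that conjugation of the aryl group on C4 with the allyl fragment should bring it down slightly. It reasoned that the ether bond is the weaker one, so its stretching would come before the closing of the carbon-carbon bond. The forecaster judged the step to be clearly exothermic through the new carbonyl group, and it expected the transition state to lie early for that reason. The forecaster pictured a single pass over one saddle, and it expected no intermediate on the way.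

Now we walk the path from the reactant end, and we need two conventions. On the energies: what follows is electronic energy at B3LYP-D3(BJ)/def2-SVP in the gas phase wherever nothing else is named, with each barrier counted from the minimum at the reactant end of the path. On the bonds: by bond order is meant the Wiberg bond order in the IAO basis, by charge the IAO charge.

We look at the two ends of the chain, C9 and C2, and at the ether link near the start of the stretch: at 2% of the stretch of the path in which the bonds change the electronic energy at B3LYP-D3(BJ)/def2-SVP in the gas phase is 11.3 kcal/mol above the minimum at the reactant end of the path, with C9-C2 at 2.67 Å (bond order 0.05), O3-C1 at 1.47 Å (0.88).

Next we keep our eyes on the same two bonds and go on to the top of the profile, where at 40% of that stretch the energy is 25.1 kcal/mol, with C9-C2 at 2.32 Å (bond order 0.33), O3-C1 at 1.90 Å (0.46).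

How high is that top? For the climb the calculation gives a 25.1 kcal/mol barrier in electronic energy above the minimum at the reactant end of the path at B3LYP-D3(BJ)/def2-SVP in the gas phase. On the same geometries the second level yields a 29.3 kcal/mol barrier in electronic energy above the minimum at the reactant end of the path at ωB97M-V/def2-TZVP//B3LYP-D3(BJ)/def2-SVP in the gas phase. As for the height, the blind forecast of 28.0 kcal/mol for the barrier in electronic energy above the minimum at the reactant end of the path at B3LYP-D3(BJ)/def2-SVP in the gas phase lies 2.9 kcal/mol over the calculated value.

Where along the stretch does the saddle sit? The transition state lies at 40% of the stretch of the path in which the bonds change. Regarding its position, the blind forecast that the transition state would be early does not hold: judged by how far the bond changes have come, the transition state is central.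

How do the two bonds stand against each other there? At the saddle point O3-C1 is further along than C9-C2 at the transition state. Along the whole stretch, O3-C1 is half changed at 40% of the stretch of the path in which the bonds change, and C9-C2 is half changed at 53% of that stretch. Turning to the sequence: the blind forecast that O3-C1 would change before C9-C2 along the path has the numbers leaning in its favour: they put O3-C1 ahead, though not by enough on every measure for a firm call.

The shape of the path remains. The forecast that the path would run in one stage holds: the path has a single stage.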